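`Cl[C:3]1=[CH:8][CH:4]=[CH:2]C1.NC(=O)[CH:9]=[CH2:7]`

Two new bonds have to be made: C3-C7 forms and C2-C9 forms. No bond is broken outright. Within the diene `Cl[C:3]1=[CH:8][CH:4]=[CH:2]C1`, C3-C8 drops to a single bond, C4-C2 drops to a single bond, and C8-C4 rises to a double bond. In the alkene `NC(=O)[CH:9]=[CH2:7]`, C7-C9 drops to a single bond. The result is the bicyclic amide `NC(=O)[C@@H:9]1[C@@H:2]2C[C@@:3](Cl)([CH:8]=[CH:4]2)[CH2:7]1`, in which C3 keeps its chlorine and C9 keeps the amide group.

What does the arrangement look like where the two molecules meet? At the saddle point the reacting atoms C3, C8, C4, C2, C9 and C7 form a ring of six atoms, the diene is s-cis, and the approach is exo. This saddle point and the minima on both sides were optimised at B3LYP-D3(BJ)/def2-SVP in the gas phase. All other levels are single points on those geometries.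

How high does the saddle point stand? A convention comes in front of any energy: unless something else is named, an energy here is an electronic energy at B3LYP-D3(BJ)/def2-SVP in the gas phase, and a barrier is counted from the separated molecules. At the geometry's own level the climb comes out as a barrier in electronic energy above the separated molecules at B3LYP-D3(BJ)/def2-SVP in the gas phase that comes to 7.3 kcal/mol.

What do the other levels give for the same saddle point? Next in line stands a barrier in electronic energy above the separated molecules at B3LYP/6-31G(d)//B3LYP-D3(BJ)/def2-SVP in the gas phase that comes to 17.1 kcal/mol. The single point that follows yields a barrier in electronic energy above the separated molecules at B3LYP-D3(BJ)/def2-TZVP//B3LYP-D3(BJ)/def2-SVP in the gas phase that comes to 11.8 kcal/mol. Then comes a barrier in electronic energy above the separated molecules at M06-2X/6-311+G(d,p)//B3LYP-D3(BJ)/def2-SVP in the gas phase that comes to 10.5 kcal/mol. The list of barriers closes with a barrier in electronic energy above the separated molecules at PBE0-D3(BJ)/def2-TZVP//B3LYP-D3(BJ)/def2-SVP in the gas phase that comes to 8.3 kcal/mol.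

What is the energy of the whole step? The optimised structures yield a -29.9 kcal/mol reaction energy in electronic energy between the separate, relaxed molecules of the two sides at B3LYP-D3(BJ)/def2-SVP in the gas phase. The second level has a -21.9 kcal/mol reaction energy in electronic energy between the separate, relaxed molecules of the two sides at B3LYP/6-31G(d)//B3LYP-D3(BJ)/def2-SVP in the gas phase. The third has a -22.8 kcal/mol reaction energy in electronic energy between the separate, relaxed molecules of the two sides at B3LYP-D3(BJ)/def2-TZVP//B3LYP-D3(BJ)/def2-SVP in the gas phase. For the fourth the answer is a -32.5 kcal/mol reaction energy in electronic energy between the separate, relaxed molecules of the two sides at M06-2X/6-311+G(d,p)//B3LYP-D3(BJ)/def2-SVP in the gas phase. The fifth returns a -34.0 kcal/mol reaction energy in electronic energy between the separate, relaxed molecules of the two sides at PBE0-D3(BJ)/def2-TZVP//B3LYP-D3(BJ)/def2-SVP in the gas phase.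

How does each barrier stand against that of the geometry's own level? Going from B3LYP-D3(BJ)/def2-SVP to B3LYP/6-31G(d)//B3LYP-D3(BJ)/def2-SVP, in electronic energy in the gas phase, raises the barrier, counted from the separated molecules, by 9.8 kcal/mol. Going from B3LYP-D3(BJ)/def2-SVP to B3LYP-D3(BJ)/def2-TZVP//B3LYP-D3(BJ)/def2-SVP, in electronic energy in the gas phase, raises the barrier, counted from the separated molecules, by 4.5 kcal/mol. Going from B3LYP-D3(BJ)/def2-SVP to M06-2X/6-311+G(d,p)//B3LYP-D3(BJ)/def2-SVP, in electronic energy in the gas phase, raises the barrier, counted from the separated molecules, by 3.2 kcal/mol. Going from B3LYP-D3(BJ)/def2-SVP to PBE0-D3(BJ)/def2-TZVP//B3LYP-D3(BJ)/def2-SVP, in electronic energy in the gas phase, moves the barrier, counted from the separated molecules, by 0.9 kcal/mol, which counts as about the same.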